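How close can somebody get to this step from the structures alone, with no calculation at hand?

Let us begin with what the forecaster could see, and what it could not. It saw the two structures, the bonds that change, the level and the medium, and it saw no number of the calculation. You can read the step off this line: `[NH:6]=[NH:8].C/[N:3]=[CH:5]/c1ccncc1>>C[NH:3][CH2:5]c1ccncc1.[N:6]#[N:8]`.

The step drawn here, read from left to right, is a transfer of two hydrogens from cis-diimide to an imine.

Partner A is `[NH:6]=[NH:8]`, which bears H8, N6, H6 and N8, and partner B is `C/[N:3]=[CH:5]/c1ccncc1`, which bears N3 and C5.

Stay with the structures for a moment before any number enters, and read the labels slowly. In partner A, H6 sits on N6 and H8 sits on N8, and N6 is double-bonded to N8. In partner B, C5 is double-bonded to N3; C5 carries the pyridine ring and N3 carries the methyl group. Across the arrow, H6 leaves N6 and forms a new bond to C5, while H8 leaves N8 and forms a new bond to N3. That makes two bonds that form and two that break. The C5-N3 double bond drops to a single bond, and the N6-N8 double bond rises to a triple bond. The product keeps the pyridine ring and the methyl group, and the two nitrogens leave as dinitrogen.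

Now think along with the forecaster. The forecaster reasoned that forming dinitrogen and saturating the imine should release a great deal of energy. It reasoned that the transition state should therefore come early, with the new bonds still long and the old ones only stretched. The forecaster expected the basic nitrogen N3 to accept H8 from N8 more readily than C5 would accept H6. The forecaster inferred a clearly stretched N8-H8 bond and a still long H6-C5 bond at the transition state. The forecaster judged that the polar imine and the favourable energy balance should help bring the barrier down.

Let us turn to the calculation and take one question at a time. How much energy is at stake, and how high is the climb? What follows is electronic energy at M06-2X/def2-TZVP on geometries from B3LYP-D3(BJ)/def2-SVP in the gas phase wherever nothing else is named, with each barrier counted from the separated molecules. The whole step comes with a reaction energy in electronic energy between the separate, relaxed molecules of the two sides at M06-2X/def2-TZVP//B3LYP-D3(BJ)/def2-SVP in the gas phase that comes to -73.8 kcal/mol. The saddle point of the path carries a 6.7 kcal/mol barrier in electronic energy above the complex of the two partners at M06-2X/def2-TZVP//B3LYP-D3(BJ)/def2-SVP in the gas phase. The same saddle point carries a 1.8 kcal/mol barrier in electronic energy above the separated molecules at M06-2X/def2-TZVP//B3LYP-D3(BJ)/def2-SVP in the gas phase. The blind forecast of 19.0 kcal/mol for the barrier in electronic energy above the separated molecules at M06-2X/def2-TZVP//B3LYP-D3(BJ)/def2-SVP in the gas phase lies 17.2 kcal/mol over the calculated value.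

Next come the bonds themselves. Look at the carbon side. There the path has H6-C5 measuring 1.11 Å at the product end of the path and H6-C5 measuring 1.72 Å at the transition state. The forecast of 1.58 Å for H6-C5 is 0.14 Å shorter than the calculated value.

Now cross to N8, where a bond is being lost. That end of partner A has N8-H8 measuring 1.06 Å at the reactant end of the path and N8-H8 measuring 1.19 Å at the transition state. The forecast of 1.28 Å for N8-H8 is 0.09 Å longer than the calculated value and counts as a hit.

Two bonds remain to be looked at. The optimised structure has H8-N3 measuring 1.41 Å and H6-N6 measuring 1.14 Å. N8-H8 at the transition state, 1.19 Å, is longer than H6-N6, 1.14 Å.

What does it cost to bring the partners into this geometry? The electronic distortion energy of partner A at B3LYP-D3(BJ)/def2-SVP in the gas phase, 10.4 kcal/mol, is larger than that of partner B, 4.1 kcal/mol. Once distorted, the two partners feel an electronic interaction energy of -21.3 kcal/mol between the two distorted partners at the transition state at B3LYP-D3(BJ)/def2-SVP in the gas phase. For the frontier orbitals, the gap from the HOMO of partner A to the LUMO of partner B at B3LYP-D3(BJ)/def2-SVP, 4.8 eV, is smaller than the gap from the HOMO of partner B to the LUMO of partner A at B3LYP-D3(BJ)/def2-SVP, 5.5 eV.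

The remaining questions need one convention. By bond order is meant the Wiberg bond order in the IAO basis, by charge the IAO charge, at B3LYP-D3(BJ)/def2-SVP. The bonds that form carry an H6-C5 bond order of 0.18 at the transition state and an H8-N3 bond order of 0.32. The bonds that break carry an H6-N6 bond order of 0.72 and an N8-H8 bond order of 0.59. Between the heavy atoms of the old double bonds, the calculation has an N6-N8 bond order of 2.20 and a C5-N3 bond order of 1.52.

Charge moves between the partners too. Partner A has given up 0.11 e of charge at the transition state, and partner B has taken up 0.11 e of charge at the transition state.

Each hydrogen can be taken on its own. At the transition state, H6-N6 and H6-C5 are about equally far along, and N8-H8 and H8-N3 are about equally far along at the transition state. The four forming and breaking bonds have made 23% of their change in bond order on average at the transition state, with a synchronicity of 0.83 at the transition state. Along the path the bonds change in one stage. Concerning the position of the saddle point on the path, the blind forecast that the transition state would be early holds: the saddle point is early.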